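A: How high is the barrier in this step?

B: Start from the drawing. `[Rh+2:2]<-1<-2<-3<-4(<-[n:1]5c6CCC(C#N)=C(Cl)c6ccc5-c5scc[cH:6]5)([O:3]C(=[O:5])C)<-[c]5([c-]1(C)[c]2(C)[c]4([c]35C)C)C>>[Rh+2:2]<-1<-2<-3<-45(<-[O:3]=C(C)[OH:5])(<-[n:1]6c7c(ccc6-c6[c:6]5ccs6)C(=C(CC7)C#N)Cl)<-[c]5([c]1(C)[c]2(C)[c]4(C)[c-]35C)C`

A: What happens there?

B: What happens here is a carbon-hydrogen cleavage at rhodium in which a bound carboxylate takes the hydrogen.

A: Which bonds change?

B: In the drawing Rh2-C6 and H6-O5 form while C6-H6 breaks.

A: Where do the numbers come from?

B: Behind both geometries and energies stands a neural network potential, OrbMol v2.

A: What sits on the metal?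

B: At the start Rh2 carries pentamethylcyclopentadienyl and acetate. O3 is the acetate oxygen on Rh2 and O5 its other oxygen. N1 belongs to a pyridine bearing a thiophene, and C6 is the thiophene carbon carrying H6. At the start C6 is within reach of Rh2, a contact that is not drawn.

A: A forecaster went first. It saw a note on the starting form, the drawing and the kind of step, and no number.

B: The forecaster took the metal for an electron-poor cationic rhodium centre, with N1 anchoring the substrate and O5 free as an internal base. It reasoned that C6 already touched Rh2, that much of the cost had been paid, and that the barrier should be modest. It regarded C6 as a carbon of an electron-rich thiophene, which pointed to an early-to-middle transfer to O5. Against this it set the methylene near N1, pressing on the methyl groups of the capping ring. For the end it pictured a strong Rh2-C6 bond, a mildly downhill outcome. At the transition state it wanted Rh2-C6 almost fully formed and C6-H6 substantially stretched.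

A: Now the calculation.

B: OrbMol v2 approximates ωB97M-V/def2-TZVPD; a small network trained at this level on similar steps corrected its electronic energies.

A: What counts as the start?

B: The complex holds one positive charge, and the counterion was left out. The start is the form with one carboxylate arm free, and the cost of reaching it from the chelate is not counted. Energies are gas-phase electronic energy, measured from the starting form. The calculation gave a barrier of 9.9 kcal/mol. A single initial conformer stands behind the barrier. The guess of 10.0 kcal/mol for the barrier ended up 0.1 kcal/mol too high. The second minimum sits 5.5 kcal/mol below the first. An activation barrier of 15.4 kcal/mol for the way back follows. The guess of -5.0 kcal/mol for the end minus the start proved 0.5 kcal/mol too high. Zero-point energy is left out of the electronic energies, while a hydrogen moves in this step.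

A: And the lengths?

B: Rh2-C6 is 2.62 Å at the start, 2.22 Å in the transition structure and 2.03 Å at the end. The forecast of 2.18 Å for Rh2-C6 at the transition state was 0.04 Å too short. C6-H6 is 1.08 Å at the start and 1.32 Å in the transition state. On C6-H6 in the transition state the forecaster said 1.35 Å, which is 0.03 Å too long. At the transition state H6-O5 is 1.32 Å, at the end 0.99 Å. At the transition state the angle C6-H6-O5 comes to 169°. Rh2-N1 is 2.16 Å at the start, 2.15 Å at the saddle and 2.15 Å at the end. At the start Rh2-O3 is 2.06 Å, at the transition state 2.10 Å, at the end 2.17 Å. At the transition state the angle N1-Rh2-C6 is 78°, at the end 79°. At the saddle point the angle O3-Rh2-C6 comes to 100°.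

A: What lies outside the calculation?

B: The earlier and later steps of the cycle were not computed.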